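Groups come up here, read straight off the drawing: `FC(F)[C@@H:7]1[CH:5]=[N:4][CH2:9]1>>FC(F)/[CH:7]=[CH:5]\[N:4]=[CH2:9]`. The one substituent that is anything but hydrogen is the difluoromethyl group, and it sits on C7. C7 also carries one hydrogen and is the drawn stereocentre of the reactant. Both fluorines stand on the carbon of that group, one atom out from C7, and that carbon has its own hydrogen. Next door, C5 has one hydrogen, N4 has none, and C9 is a plain methylene. So one end of the bond that goes, C7, carries the group, and the other end, C9, carries hydrogens alone.

The step drawn here, read from left to right, is a four-electron ring opening of a 1-azetine.

Bookkeeping for the reactant: the ring has four atoms, and going round it they run C7, C5, N4, C9, with C7-C9 closing it. Its one double bond is C5-N4. The product is an open chain that runs from the difluoromethyl group through C7, C5 and N4 to C9.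

Now the changes, bond by bond. C7-C9 breaks. That is the one bond lost, and nothing new forms as drawn: the sequence C7, C5, N4, C9 stays joined, and the other three changes are changes of order. C7-C5 rises to a double bond. N4-C9 rises to a double bond. C5-N4 drops to a single bond. So the one double bond of the ring becomes two double bonds in the chain, with C5-N4 as the single bond between them.

Atom by atom, for later. N4 has C5 and C9 as its neighbours on both sides of the arrow; what changes there is which of the two is its double-bond partner. C5 keeps C7, N4 and its hydrogen. C9 keeps N4 and its two hydrogens, parts from C7, and ends as the methylene at the tip of the chain. C7 keeps its hydrogen and the difluoromethyl group and stops being a stereocentre. The new double bond C7-C5 is drawn with the difluoromethyl group and N4 cis to each other.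

How far a bond has come means the share that it has made of its change in Wiberg bond order between the path's two ends; energies are electronic, at B3LYP-D3(BJ)/def2-SVP, in the gas phase, counted from the minimum at the reactant end of the path. 34.6 kcal/mol is the barrier, -5.9 kcal/mol the reaction energy. At the saddle point C7-C9 measures 2.13 Å (bond order 0.56). At the saddle point the breaking bond has come 45% of its way; its class, 284 steps computed alike, has a median of 46%, with eight of ten from 44% to 50%: this step lies at the lower edge of that span, within a point of its end. These steps split at their median reaction energy, -6.2 kcal/mol: the more downhill half has its saddle points at a median of 45%, the other half at 47%: in this class the bonds have come less far at the saddle points of the more downhill steps; this step is of the less downhill half. Three classes computed alike, in the order of their median reaction energies, each with that median and with the median of how far the bonds have come at its saddle points: 410 steps of the kind a 1,3-dipolar cycloaddition of a nitrile sulfide to an alkene: -33.6 kcal/mol, 27%; 32 steps of the kind a cycloreversion of a primary ozonide to a carbonyl oxide and a carbonyl compound: -10.1 kcal/mol, 54%; this step's own class, 284 steps: -6.2 kcal/mol, 46%. In this step's class the bonds have come within 4 points of the class's median in eight of ten or more of the steps: so much to allow for on a next step of the class; less far the more downhill that next step is. At the more reliable ωB97M-V/def2-TZVP the median reaction energy for the 1,3-dipolar cycloaddition of a nitrile sulfide to an alkene would be about -44 kcal/mol in place of -33.6 kcal/mol.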